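`COC(=O)c1cc[c:1]([O:2]/[C:5](C(F)(F)F)=[N:9]/C)cc1`

Two bonds are at stake, C1-N9 and C1-O2, in this step: `COC(=O)c1cc[c:1]([O:2]/[C:5](C(F)(F)F)=[N:9]/C)cc1>>COC(=O)c1cc[c:1]([N:9](C)[C:5](C(F)(F)F)=[O:2])cc1`. The step drawn here, read from left to right, is a Chapman rearrangement. C1-N9 is the bond to be made, and C1-O2 is the bond to be broken. The reactant is an aryl imidate: a six-membered benzene ring with a methyl ester group on one carbon and, on the ring carbon para to it, C1, the oxygen O2. O2 is the link between C1 and C5. C5 bears a trifluoromethyl group and is double-bonded to N9, and N9 carries a methyl group. On this side N9 has no bond to the ring; it stands three bonds from C1, along the chain through O2 and C5. The product is a tertiary amide, a trifluoroacetamide whose nitrogen N9 carries the aryl ring and the methyl group. C1-N9 is the new bond on the product side, and C1-O2 is gone. O2 has C5 as its one bonded partner on the product side, and O2-C5 rises to a double bond, which makes C5 a carbonyl carbon. C5-N9 drops to a single bond. Each side of the drawing holds a single molecule, and the two are isomers, built from the same atoms. The new bond closes no ring, and the broken one opens none.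

The level is B3LYP-D3(BJ)/def2-SVP in the gas phase, for geometries and harmonic frequencies too; throughout this class one molecule becomes another; each reaction energy is the difference between the reactant and the product, each at its lowest located minimum: what the product side has, less what the reactant side has. This step has an electronic reaction energy of -20.8 kcal/mol; with zero-point energy it stands at -20.4 kcal/mol: a correction of +0.4 kcal/mol. Zero-point energy is what vibrations hold even at absolute zero; the number of molecules stays the same, so no free motion is traded for vibration: the correction comes from vibrations that have grown stiffer or softer. Across all classes, over 14,077 computed steps in which one molecule becomes another (none larger than 26 non-hydrogen atoms), the corrections have their median at 0.0 kcal/mol; -0.9 kcal/mol to +1.8 kcal/mol holds four in five; a step of an unknown class can go by its electronic reaction energy alone, give or take 1.8 kcal/mol. For the 151 steps counted in this class alone the correction has a median of +0.6 kcal/mol and spans +0.3 kcal/mol to +0.8 kcal/mol in four cases of five; the step told here stands inside that range. On a further step of the class the estimate of the reaction energy with zero-point energy is its electronic reaction energy plus 0.6 kcal/mol, give or take 0.3 kcal/mol, that range's farthest reach from its median; the two margins come from how far the corrections scatter; the error of the level itself is in neither. On this step the coarser rule adds nothing: -20.8 kcal/mol against -20.4 kcal/mol computed, 0.4 kcal/mol apart, inside the coarser rule's margin of 1.8 kcal/mol. With the class known, -20.8 kcal/mol plus 0.6 kcal/mol comes to -20.2 kcal/mol, which leaves 0.2 kcal/mol to the computed -20.4 kcal/mol, inside the class's margin of 0.3 kcal/mol; the nearer estimate is the class's.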